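`CC(C)[N:3]=[N+:5]=[N-:8].C[C:2]#[CH:7]>>CC(C)[n:3]1[n:5][n:8][cH:7][c:2]1C`

`O=[N+]([O-])c1cccc([N:3]=[N+:5]=[N-:8])c1.C[C:2]#[CH:7]>>C[c:2]1[n:3](-c2cccc([N+](=O)[O-])c2)[n:5][n:8][cH:7]1`

The pair shown is made of two reactions of a single class: from left to right as drawn, a 1,3-dipolar cycloaddition of an azide to an alkyne each time.

The two structures differ in one place only: the group on N3, which is isopropyl in the isopropyl member and 3-nitrophenyl in the 3-nitrophenyl member. Each left-hand side holds two molecules: an organic azide with the nitrogen chain N3, N5, N8, and an alkyne whose triple bond joins C2, carrying a methyl group, to C7, carrying hydrogen. Each right-hand side holds one molecule, a triazole. Two bonds are new there, N3-C2 and N8-C7, and they close a ring of five atoms running N3, N5, N8, C7, C2. No bond breaks. C2-C7, a triple bond on the left-hand side, is a ring bond on the right-hand side; N3-N5 and N5-N8, the links of the azide chain, are ring bonds there as well. The formal positive charge on N5 and the formal negative charge on N8 are absent from the right-hand side. The changed group stands directly on an atom whose bonds change, on both sides: on N3 of the azide, and on N3 of the ring, where C2 with its methyl group is now its neighbour. In the isopropyl member the central carbon of the group is the atom bound to N3. In the 3-nitrophenyl member a ring carbon is bound to N3, and the nitro group stands on the next ring carbon but one, outside the atoms whose bonds change.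

One definition serves both members: right-hand side less left-hand side, taken between the separate, relaxed molecules of the two sides; which member has the lower, that is the more negative, reaction energy is said only for differences above 1.0 kcal/mol; what is compared throughout is the electronic reaction energy at B3LYP-D3(BJ)/def2-SVP; the structures of reactants and products were optimised once, in the gas phase, and both media use them.

In the gas phase, -73.9 kcal/mol is computed as the reaction energy of the isopropyl member, -69.9 kcal/mol as that of the 3-nitrophenyl member: a difference of 4.0 kcal/mol, and the isopropyl member lies lower.

In a conductor-like polarizable continuum model of toluene the reaction energy of the isopropyl member is -75.0 kcal/mol and that of the 3-nitrophenyl member -70.3 kcal/mol: the isopropyl member is lower in reaction energy by 4.7 kcal/mol.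

The difference, the 3-nitrophenyl member's reaction energy less the isopropyl member's, is what a formal exchange would cost or give: the 3-nitrophenyl member's reaction forwards together with the isopropyl member's backwards.

The isopropyl member's reaction energy shifts by -1.1 kcal/mol between the gas phase and the conductor-like model of toluene; the 3-nitrophenyl member's shifts by -0.4 kcal/mol; the difference between the two changes by 0.7 kcal/mol, from +4.0 kcal/mol to +4.7 kcal/mol.

From 327 reactions of this class 420 pairs were formed and counted: a pair's difference changes by a median of 0.2 kcal/mol, against 0.6 kcal/mol for a reaction energy alone, both as sizes; in eight pairs out of ten the change is 0.6 kcal/mol or less; 264 pairs can be ranked in the gas phase, and in the conductor-like model of toluene the ranking is unchanged in 237, reversed in none and lost, as too close, in 27; this pair was itself counted.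

For a pair of the class that was not counted, take the difference in the conductor-like model of toluene to be its value in the gas phase: within 0.6 kcal/mol of that value eight times out of ten; in 237 of the 264 ranked pairs the lower member stays the same; the 0.2 kcal/mol of a difference compares with 0.6 kcal/mol for a reaction energy on its own: at least double; the 0.6 kcal/mol reflects how the differences scatter, not how accurate the continuum model is.

This pair's own difference changes by 0.7 kcal/mol between the two settings, outside the rule's 0.6 kcal/mol; the isopropyl member stays the lower member, in the gas phase and in the conductor-like model of toluene.

How often such an estimate holds was counted on some computed cases of the class; for further cases it may hold less often.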